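Read as drawn, the two partners carry their substituents at separate positions. In the ylide `C/[N+:7]([CH2-:4])=[CH:5]/C#N`, N7 bears a methyl group and a formal positive charge. It is bonded to C4, a methylene carbon with the formal negative charge, and doubly bonded to C5, which carries one hydrogen and a cyano group. In the alkene `C[C:8](C)=[CH2:9]`, C8 carries two methyl groups and no hydrogen, and C9 is an unsubstituted methylene end. Of the four reacting carbons, C5 thus bears the cyano group and C8 the two methyl groups, while C4 and C9 bear two hydrogens each. The nitrogen between C4 and C5 carries its methyl group on both sides of the arrow. The reaction as drawn is `C/[N+:7]([CH2-:4])=[CH:5]/C#N.C[C:8](C)=[CH2:9]>>C[N:7]1[CH2:4][C:8](C)(C)[CH2:9][C@@H:5]1C#N`. As drawn, from left to right, this step is a 1,3-dipolar cycloaddition of an azomethine ylide to an alkene.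

The product `C[N:7]1[CH2:4][C:8](C)(C)[CH2:9][C@@H:5]1C#N` is a saturated five-membered ring of one nitrogen and four carbons. Its ring runs through N7, C4, C8, C9 and C5 and back to N7. Two bonds form between the partners. C5-C9 forms between the cyano-bearing carbon of the ylide and the methylene end of the alkene. C4-C8 forms between the methylene carbon of the ylide and the alkene carbon with the two methyl groups. C9-C8 drops to a single bond. In the product, N7 is joined by single bonds to its methyl group, C4 and C5, and the structure is drawn with no formal charges. C8 is bonded to four carbons: C4, C9 and the two methyl carbons. C5 carries its cyano group and its hydrogen, and the product is drawn with a defined configuration at this carbon, the one stereocentre of the structure. N7 has C4 and C5 as its ring neighbours, so the cyano-bearing carbon stands next to the nitrogen, and C4 stands between the nitrogen and C8. C9 is the ring carbon that joins C5 to C8.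

Energies are electronic, at B3LYP-D3(BJ)/def2-SVP in the gas phase, counted from the complex of the two partners; how far a bond has come means the share made of its change in Wiberg bond order between the path's two ends. 9.1 kcal/mol up to the saddle point, -44.3 kcal/mol from end to end of the path. The saddle point in numbers: C5-C9 2.46 Å (bond order 0.27) and C4-C8 2.29 Å (bond order 0.32). On the mean the two forming bonds have come 30% of their way at the saddle point; the 258 steps of its class computed alike show a median of 27%, eight of ten between 20% and 30%: this step lies at the upper edge of that span, within a point of its end. Cut in two at their median reaction energy, -43.0 kcal/mol, these steps stand so: the more downhill half has its saddle points at a median of 26%, the other half at 27%: within a point of each other: in this class the two halves do not part; this step is of the more downhill half. Its class beside two others computed alike, in the order of their median reaction energies; each gives that median and the median of how far the bonds have come at the saddle points: this step's class, 258 steps: -43.0 kcal/mol, 27%; a transfer of two hydrogens from formic acid to a carbonyl group, drawn as one step, 66 steps: -17.7 kcal/mol, 42%; a cheletropic loss of carbon monoxide from a cyclic ketone to a diene, 333 steps: +28.4 kcal/mol, 58%. Within 7 points of the median of this step's class: there lie eight of ten or more of its steps, and so much a next step of the class has to allow for. For steps of this kind the more reliable ωB97M-V/def2-TZVP puts the reaction energy about 9 kcal/mol lower than B3LYP-D3(BJ)/def2-SVP does, which would make it about -53 kcal/mol for this step. At ωB97M-V/def2-TZVP the median reaction energy for this step's class would be about -52 kcal/mol in place of -43.0 kcal/mol.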